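Let us begin with what the drawing gives us: `CC[N+:9](=[CH2:7])[O-:3].C/[N:6]=[CH:8]/CC(F)F>>CC[N:9]1[CH2:7][N:6](C)[C@H:8](CC(F)F)[O:3]1`. In the left-hand molecule, N9 carries an ethyl group and a formal positive charge, and it is bonded to the methylene end C7 and to O3, which has a formal negative charge. In the other molecule, N6 carries a methyl group, and C8 carries a difluoroethyl group and one hydrogen. Partner A is `[CH2:7]=[N+:9]([O-:3])CC`, which bears O3, C7 and N9, and partner B is `C/[N:6]=[CH:8]/CC(F)F`, which bears N6 and C8.

The step drawn here, read from left to right, is a 1,3-dipolar cycloaddition of a nitrone to an imine.

Reading across the arrow, C7-N6 forms and O3-C8 forms, and the product holds a ring of five atoms: N9, C7, N6, C8 and O3. C7-N9 drops to a single bond, and so does N6-C8. That leaves us several open questions. How long are the new bonds at the saddle point? Has one of them come further than the other? Which partner gives electrons? What does the bending cost, and how high is the barrier?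

Before we compare bonds, we need our convention: the charges are IAO charges and the bond orders are of Wiberg's kind, in the IAO basis, at B3LYP-D3(BJ)/def2-SVP. The calculation locates a transition state with a single imaginary frequency of 461i cm-1, and its exo arrangement has the reacting atoms in a ring of five. The optimised structure has 1.97 Å for C7-N6 and 2.01 Å for O3-C8 at the transition state. The product end of the path has a C7-N6 distance of 1.46 Å at the product end of the path and an O3-C8 distance of 1.44 Å.

How far has each new bond come? C7-N6 stands at 47% of its change in bond order at the transition state, and O3-C8 stands at 44% of its change in bond order. At the transition state, C7-N6 and O3-C8 are about equally far along. What about the bonds already present in the partners? Here we read C7-N9 with a bond order of 1.36 at the transition state, N6-C8 with a bond order of 1.46 and N9-O3 with a bond order of 1.13. Where on the path are we? The transition state is central, and the path has a single stage.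

Now, which partner gives electrons? Of the two frontier pairings, the gap from the HOMO of partner B to the LUMO of partner A at B3LYP-D3(BJ)/def2-SVP, 6.4 eV, is larger than the gap from the HOMO of partner A to the LUMO of partner B at B3LYP-D3(BJ)/def2-SVP, 5.6 eV. The calculation places a net charge of 0.00 e on partner A at the transition state and a net charge of 0.00 e on partner B at the transition state.

Let us turn to energies. What follows is electronic energy at ωB97M-V/def2-TZVP on geometries from B3LYP-D3(BJ)/def2-SVP in the gas phase wherever nothing else is named, with each barrier counted from the separated molecules. What does it cost to bend each partner into shape? The electronic distortion energy of partner B at B3LYP-D3(BJ)/def2-SVP in the gas phase, 11.7 kcal/mol, is smaller than that of partner A, 19.7 kcal/mol. Between the two bent partners we find an electronic interaction energy of -21.8 kcal/mol between the two distorted partners at the transition state at B3LYP-D3(BJ)/def2-SVP in the gas phase.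

How high is the barrier, then? The calculation gives a barrier in electronic energy above the separated molecules at ωB97M-V/def2-TZVP//B3LYP-D3(BJ)/def2-SVP in the gas phase that comes to 13.8 kcal/mol. And where does the step end? It closes with a -27.6 kcal/mol reaction energy in electronic energy between the separate, relaxed molecules of the two sides at ωB97M-V/def2-TZVP//B3LYP-D3(BJ)/def2-SVP in the gas phase.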